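Look at this step with me: `CC(C)=CCOc1cc(ccc1Cl)Nc1n[c:3](nc(OC)n1)[Cl:1].c1[c:6](ccc(F)c1)[O-:9]>>c1c[c:6]([O:9][c:3]2nc(OC)nc(n2)Nc2cc(c(cc2)Cl)OCC=C(C)C)ccc1F.[Cl-:1]`. The step is an attack of an anion on an aromatic carbon that carries a halogen.

What would you think of first, with only these structures in front of you? The forecaster thought of a ring carbon flanked by two nitrogens, a place where the phenoxide oxygen should attack and chloride should leave.

Here is what you can read off the drawing yourself. The substrate has a six-membered ring with three nitrogens, and that ring carries a methoxy group and an arylamino group. C3 bears Cl1 in the substrate and O9 in the product, and O9 keeps its bond to C6. So C3-O9 forms, C3-Cl1 breaks, and Cl1 leaves as chloride.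

How high should the barrier be? The methoxy and arylamino groups should donate into the ring and make C3 less electrophilic, which should raise the barrier. The forecaster reasoned that the bare anion would bind strongly to the neutral substrate in the gas phase. It reasoned that part of this binding would have to be given up at the saddle point, since the oxygen would have to move to C3 and charge would have to spread into the ring. The forecaster reasoned that the gas phase would spare the anion a further penalty, and it judged that this would hold the barrier down.

And the two bonds at the transition state? The forecaster pictured C3 as nearly tetrahedral, with both groups partly bound. It reasoned that the carbon-oxygen bond would be well formed but long, and that the carbon-chlorine bond would be stretched.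

Now for the calculation. Both geometries and energies were taken from OrbMol v2 (a neural network potential). From here on, barriers count from the two partners' complex, as gas-phase free energy (low modes treated after Grimme, at 298 K and 1 atm).

So how high is the climb? For this step the computation yields a 5.6 kcal/mol barrier. The blind guess of 11.0 kcal/mol for the barrier lies 5.4 kcal/mol over the calculated value. For the step as a whole, you then have a reaction energy that comes to -31.9 kcal/mol between the minima at either end, with the products still together as one complex. One arrangement and conformer of the partners was followed, and a lower one may exist.

Let us turn to the saddle point itself. GFN2-xTB supplied both the charges and the Wiberg bond orders. What do the bonds at O9 and C3 look like there? The computed structure has a bond order of 0.37 for C3-O9 at the saddle, beside a bond order of 0.92 for C3-Cl1. The oxygen's other bond comes in with a bond order of 1.24 for C6-O9.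

What about the distances? On the oxygen side, the optimised structures give C3-O9 of length 1.35 Å at the path's product end and a C3-O9 distance of 1.92 Å at the transition state. The guess of 1.90 Å for C3-O9 is 0.02 Å shorter than the calculated value. On the chlorine side, you find C3-Cl1 of length 1.74 Å in the path's first minimum and a C3-Cl1 distance of 1.76 Å in the transition state. The forecast of 2.00 Å for C3-Cl1 is 0.24 Å longer than the calculated value. The potential was fitted to ωB97M-V with def2-TZVPD. The energy of the saddle point was lowered by three tenths of a kcal/mol, a shift fitted to DFT on similar steps.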